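Question: what happens, bond by bond, along the path of `C[S:7]C.C1CC[CH:2]([Cl:4])C1>>C[S+:7](C)[CH:2]1CCCC1.[Cl-:4]`, and where does its transition state lie?

Answer: S7-C2 has to form and C2-Cl4 has to break. Both bonds share C2, so one carbon exchanges a chlorine neighbour for a sulfur neighbour. On the left stand two neutral molecules. In `C[S:7]C` the sulfur S7 is bonded to two methyl groups. In `C1CC[CH:2]([Cl:4])C1` C2 is a ring carbon that bears Cl4 and one hydrogen. The ring of `ClC1CCCC1` has five carbon atoms, and it is drawn intact on both sides of the arrow. On the right, `C[S+:7](C)[CH:2]1CCCC1` has S7 bonded to three carbons, the two methyl carbons and C2, and it carries a formal positive charge. Cl4 stands alone as `[Cl-:4]`, with a formal negative charge. The methyl groups and the other ring carbons keep their connections throughout the drawing.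

As drawn, from left to right, this step is a bimolecular alkylation of a sulfide by an alkyl halide to a sulfonium salt.

The drawing leaves two matters open: how the two changes at C2 are timed, and where the transition state stands on the path between the drawn ends.

The level is B3LYP-D3(BJ)/ma-def2-SVP (with p functions on hydrogen) in a conductor-like polarizable continuum model of acetonitrile and the energies are given in electronic energy, unless something else is named; a barrier is counted from the complex of the two partners; the geometries were optimised in that medium too. Bond orders are Wiberg bond orders in the IAO basis.

Do S7-C2 and C2-Cl4 change together or one after the other? Along the path C2-Cl4 changes before S7-C2. Along the path the bonds change in one stage.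

At what point of the stretch does each bond reach the midpoint of its change? C2-Cl4 reaches half of its change at 34% of the stretch of the path in which the bonds change, and S7-C2 reaches half of its change at 60% of that stretch.

Where does the transition state lie? The transition state lies at 44% of that stretch.

S7, C2 and Cl4 are the atoms to look at there. At 44% of the stretch of the path in which the bonds change the electronic energy at B3LYP-D3(BJ)/ma-def2-SVP (with p functions on hydrogen) in a conductor-like polarizable continuum model of acetonitrile is 16.0 kcal/mol above the complex of the two partners, with S7-C2 at 2.72 Å (bond order 0.26), C2-Cl4 at 2.57 Å (0.33).

In the calculation the step has a barrier in electronic energy above the complex of the two partners at B3LYP-D3(BJ)/ma-def2-SVP (with p functions on hydrogen) in a conductor-like polarizable continuum model of acetonitrile that comes to 16.0 kcal/mol. Beside it stands a barrier in electronic energy above the complex of the two partners at ωB97M-V/def2-TZVP//B3LYP-D3(BJ)/ma-def2-SVP (with p functions on hydrogen) in a conductor-like polarizable continuum model of acetonitrile that comes to 24.4 kcal/mol.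

Which of S7-C2 and C2-Cl4 has come further at the transition state? At the transition state, S7-C2 is less advanced than C2-Cl4.

How much of the change in bond order is done at the transition state, taken over both bonds? The two forming and breaking bonds have made 46% of their change in bond order at the transition state, on average: by that measure (under 40% early, over 60% late) it is central; where it lies on the way, in per cent of the stretch, is another measure.

Next the atoms to look at are again S7, C2 and Cl4. At 97% of the stretch of the path in which the bonds change the electronic energy at B3LYP-D3(BJ)/ma-def2-SVP (with p functions on hydrogen) in a conductor-like polarizable continuum model of acetonitrile is 0.3 kcal/mol below the complex of the two partners, with S7-C2 at 2.05 Å (bond order 0.83), C2-Cl4 at 3.15 Å (0.02).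

The point at 97% of that stretch is not the path's end: its energy stands 9.3 kcal/mol above the minimum at the product end of the path. The calculation gives the step a -9.6 kcal/mol reaction energy in electronic energy between the minima at the two ends of the path at B3LYP-D3(BJ)/ma-def2-SVP (with p functions on hydrogen) in a conductor-like polarizable continuum model of acetonitrile.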